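I start with what is drawn. The reactant is `CC(C)[C:9]1=[C:1](Cl)[CH2:4][C:7](=[O:8])[CH2:3]1`, a five-membered ring. C1 carries a chlorine. C9 carries an isopropyl group. C1 and C9 share the ring double bond. C7 carries the carbonyl oxygen O8. C7 sits between two methylene carbons, C3 and C4. C3 is bonded to C9, and C4 is bonded to C1. So the carbonyl carbon stands opposite the substituted double bond.

Now the step itself: `CC(C)[C:9]1=[C:1](Cl)[CH2:4][C:7](=[O:8])[CH2:3]1>>CC(C)[C:9]([C:1](Cl)=[CH2:4])=[CH2:3].[C-:7]#[O+:8]`.

The step drawn here, read from left to right, is a cheletropic loss of carbon monoxide from a cyclic ketone to a diene.

I read the changes off the two sides. C4-C7 breaks. C3-C7 breaks. No bond forms. C4-C1 rises to a double bond. C9-C3 rises to a double bond. C1-C9 drops to a single bond. O8 stays on C7, C7-O8 rises to a triple bond, and the pair leaves as carbon monoxide. The chlorine stays on C1. The isopropyl group stays on C9. That settles the bookkeeping.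

I have a blind forecast for this step, and I will test it point by point.

The height comes up front. The forecaster reasoned that the carbonyl of the reactant was already strong. It concluded that the step would be a demanding one.

Next, the two breaking bonds. The forecaster thought that the chlorine on C1 could stabilize allylic radical character at C4, which is probably mistaken: C1 is the middle carbon of that allyl unit, where a substituent gives little stabilization. It judged the isopropyl group on C9 to be a weak donor. From those premises it reasoned that C3 would be less able to carry such character. It expected C4-C7 to stretch first and C3-C7 to follow.

Then the place of the saddle. The forecaster reasoned that the product side would lie uphill. It assumed that much bond breaking would come before the diene gained stabilization. It concluded that the transition state would be late.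

Last, the shape of the path. The forecaster pictured the two cleavages as coupled through a single saddle. It expected one stage and no intermediate.

Now I turn to the calculation. I fix two conventions and then I move. Barriers are counted from the minimum at the reactant end of the path; unless something else is named they are given in electronic energy, in the gas phase, at B3LYP-D3(BJ)/def2-SVP. Bond orders are Wiberg bond orders in the IAO basis.

I pick a point on the climb. I look at the two bonds that hold C7 in the ring, and at the energy there. 26% into the stretch of the path in which the bonds change, the electronic energy at B3LYP-D3(BJ)/def2-SVP in the gas phase stands at 41.1 kcal/mol above the minimum at the reactant end of the path; C4-C7 is 1.85 Å long (bond order 0.74), C3-C7 is 1.82 Å long (0.76).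

Where does the transition state lie? The transition state lies at 52% of the stretch of the path in which the bonds change. The blind forecast that the transition state would be late does not hold: judged by how far the bond changes have come, the transition state is central.

How high is that saddle? The calculation gives a 55.5 kcal/mol barrier in electronic energy above the minimum at the reactant end of the path at B3LYP-D3(BJ)/def2-SVP in the gas phase. Right beside it stands a 58.3 kcal/mol barrier in electronic energy above the minimum at the reactant end of the path at ωB97M-V/def2-TZVP//B3LYP-D3(BJ)/def2-SVP in the gas phase. The blind forecast of 48.0 kcal/mol for the barrier in electronic energy above the minimum at the reactant end of the path at B3LYP-D3(BJ)/def2-SVP in the gas phase came out 7.5 kcal/mol too low.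

Do the two bonds go one after the other? I check the sequence now. The blind forecast that C4-C7 would change before C3-C7 along the path does not hold: along the path C4-C7 and C3-C7 change together. C4-C7 is half changed at 47% of the stretch of the path in which the bonds change, and C3-C7 is half changed at 47% of that stretch. At the saddle I compare them directly: C4-C7 and C3-C7 are about equally far along at the transition state.

How many stages does the path have? The blind forecast that the path would run in one stage holds: the path has a single stage.

Past the saddle, I go back to the same two bonds and to the energy. 96% into the stretch of the path in which the bonds change, the electronic energy at B3LYP-D3(BJ)/def2-SVP in the gas phase stands at 40.0 kcal/mol above the minimum at the reactant end of the path; C4-C7 is 2.63 Å long (bond order 0.06), C3-C7 is 2.62 Å long (0.07).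

The point at 96% of that stretch is not the path's end: its energy stands 9.8 kcal/mol above the minimum at the product end of the path. The step carries a 30.2 kcal/mol reaction energy in electronic energy between the minima at the two ends of the path at B3LYP-D3(BJ)/def2-SVP in the gas phase.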